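Student: How close can somebody come to the saddle point of this rearrangement who has only the drawn structures?

Begin with what the forecaster could see, and what not. It saw the reactant `C/[CH:1]=[C:3](/N)[C:4](=O)[C:5](N)=O` and the product `C[CH:1]1[C:4](=O)[C:3]1(N)[C:5](N)=O`, and it was told which bonds change. It saw no number of the calculation.

The drawings themselves say this. In the reactant C1 and C3 share a double bond, C3 bears an amino group and the ketone carbon C4, and C4 is bonded to the amide carbon C5. In the product C1, C3 and C4 make a ring of three atoms, and the amide group sits on C3. C4-C1 forms, C5-C3 forms, and C4-C5 breaks. C3-C1 drops to a single bond. The reacting atoms C1, C3, C4 and C5 make up a ring of four atoms at the saddle point.

Now the reasoning from the drawings. The forecaster reasoned that the amino group pushes electron density through C3 toward C1, so that C1 would attack the ketone carbon C4. It pictured the amide carbon C5 sliding from C4 to C3 at the same moment, with C3 expected to take on cationic character next to its amino group. The forecaster argued that three bonds changing at once would force the acyl fragment into a bridging position and would cost the reactant its conjugation. On the barrier, it therefore expected a high value. The forecaster judged that the small ring with its carbonyl carbon would make the step strongly uphill. It concluded that the transition state should be late, with both new bonds fairly short. The forecaster thought that C5-C3 would be slightly longer than C4-C1, because the migrating carbon was expected to sit in a bridge.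

Next, the geometry of the calculation. The saddle point shows lengths of 2.38 Å for C4-C1 and 2.20 Å for C5-C3 and 2.32 Å for C4-C5 at the transition state. The guess that C5-C3 would be slightly longer than C4-C1 does not hold: C5-C3 is the shorter of the two. Lengths alone do not tell a bond's share of its change, and for that a definition is needed: by bond order is meant the Wiberg bond order in the IAO basis, by charge the IAO charge, at B3LYP-D3(BJ)/def2-SVP on the data set's geometries. For the breaking bond the calculation gives a C4-C5 bond order of 0.22 at the transition state, and C4-C5 stands at 76% of its change in bond order. On the two forming bonds: C4-C1 stands at 16% of its change in bond order, and C5-C3 stands at 24% of its change in bond order. The former double bond appears with a C3-C1 bond order of 1.24. Over the set of forming and breaking bonds, on average the three forming and breaking bonds stand at 39% of their change in bond order. The calculation also gives a synchronicity of 0.52 at the transition state.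

The question of height comes next, and it needs a convention: barriers are counted from the reactant as the data set optimised it on its own; unless something else is named they are given in electronic energy, in the gas phase, at B3LYP-D3/TZVP. The RGD1 data set reports no path followed from this saddle point at a DFT level; it assigned the saddle point to this reaction with a trained classifier; the energies, at B3LYP-D3/TZVP, are the set's own, and the bond orders and charges are ours, at B3LYP-D3(BJ)/def2-SVP on the set's geometries. For the forward direction the calculation gives an 81.9 kcal/mol barrier in electronic energy at B3LYP-D3/TZVP in the gas phase (above the reactant as the data set optimised it on its own). Between the two sides it gives a reaction energy in electronic energy at B3LYP-D3/TZVP in the gas phase (between the molecules of the two sides, each as the data set optimised it on its own) that comes to 25.7 kcal/mol. For the way back the calculation gives a 56.2 kcal/mol reverse barrier in electronic energy at B3LYP-D3/TZVP in the gas phase (above the product as the data set optimised it on its own).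

That leaves the verdicts, item by item. On the height: the blind forecast of 50.0 kcal/mol for the barrier in electronic energy at B3LYP-D3/TZVP in the gas phase (above the reactant as the data set optimised it on its own) was 31.9 kcal/mol too low. On the ring-closing bond: the blind forecast of 1.98 Å for C4-C1 at the transition state was 0.40 Å too short. On the bond to the migrating carbon: the forecast of 2.08 Å for C5-C3 was 0.12 Å too short, which counts as a hit. On the position of the saddle point: the blind forecast that the transition state would be late does not hold: the saddle point is early.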